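Question: how high is the barrier of the step `CC(=O)O[C:1](=[CH2:5])[CH2:7][N+:4](C)(C)[O-:2]>>CC(=O)O[C:1]([CH2:5][O:2][N:4](C)C)=[CH2:7]`, and what does its transition state look like?

On seeing the structures, the forecaster pictured one cyclic transition state through O2, N4, C7, C1 and C5, with bond making and bond breaking coupled. The step drawn here, read from left to right, is a [2,3]-Meisenheimer rearrangement of an allylic amine oxide.

The drawing shows what has to change. N4 carries two methyl groups, the oxide oxygen O2 and C7, and it bears the positive formal charge, while O2 bears the negative one. C7 links N4 to C1, and C1 holds the ester group and the double bond to the methylene end C5. From left to right C5-O2 forms and C7-N4 breaks, while C1-C7 rises to a double bond and C5-C1 drops to a single bond.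

The forecaster reasoned that the ammonium nitrogen would be a good leaving group because breaking the carbon-nitrogen bond would relieve its positive charge. It reasoned that the negatively charged oxide oxygen would be a strong nucleophile. The forecaster expected the ester oxygen on C1 to donate some electron density into C5 and to stabilise partial positive character at C1. The forecaster concluded that these features should lower the barrier.

For the geometry, the forecaster expected a fairly synchronous transition state. The forecaster judged that the forming C5-O2 bond would be somewhat shorter than the breaking C7-N4 bond. It reasoned that C7-N4 would be the weaker bond and would loosen readily. The forecaster concluded that the transition state should be central, since making and breaking would advance about equally.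

The energies come first. Energies are given in electronic energy at M06-2X/def2-TZVP//B3LYP-D3(BJ)/def2-SVP in the gas phase and a barrier is counted from the minimum at the reactant end of the path, unless something else is named. For the whole step the calculation gives a -11.8 kcal/mol reaction energy at M06-2X/def2-TZVP//B3LYP-D3(BJ)/def2-SVP in the gas phase, in electronic energy, between the minima at the two ends of the path. The climb comes out as a 26.3 kcal/mol barrier at M06-2X/def2-TZVP//B3LYP-D3(BJ)/def2-SVP in the gas phase, in electronic energy, above the minimum at the reactant end of the path. The blind forecast of 23.0 kcal/mol for the barrier in electronic energy above the minimum at the reactant end of the path at M06-2X/def2-TZVP//B3LYP-D3(BJ)/def2-SVP in the gas phase was 3.3 kcal/mol too low.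

Next is the geometry of the bond that breaks. The optimised structures have a C7-N4 distance of 1.52 Å at the reactant end of the path and a C7-N4 distance of 2.18 Å at the transition state. The forecast of 2.15 Å for C7-N4 was 0.03 Å too short, which counts as a hit.

The new bond is computed with a C5-O2 distance of 1.42 Å at the product end of the path and a C5-O2 distance of 2.20 Å at the transition state. The forecast of 2.05 Å for C5-O2 was 0.15 Å too short, which counts as a hit.

How far has each bond come? Bond orders are Wiberg bond orders in the IAO basis and charges are IAO charges, at B3LYP-D3(BJ)/def2-SVP. The carbon frame carries a bond order of 1.39 for C1-C7 at the transition state and a bond order of 1.50 for C5-C1. The bonds to the two heteroatoms carry a bond order of 0.31 for C5-O2 and a bond order of 0.34 for C7-N4.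

The charges belong beside these values. The calculation has O2 with a charge of -0.71 e at the reactant end of the path and O2 with a charge of -0.45 e at the transition state. Its neighbour appears with N4 with a charge of 0.29 e at the reactant end of the path and N4 with a charge of 0.17 e at the transition state. The methylene end has C5 with a charge of -0.31 e at the reactant end of the path and C5 with a charge of -0.22 e at the transition state. The other end of the allyl unit has C7 with a charge of -0.17 e at the reactant end of the path and C7 with a charge of -0.30 e at the transition state.

What remains is the course of the path. The path has a single stage. As for the sequence, along the path C7-N4 changes before C5-O2. In terms of progress, C5-O2 stands at 31% of its change in bond order at the transition state, and C7-N4 stands at 63% of its change in bond order. At the transition state, C7-N4 is further along than C5-O2. This is less synchronous than the forecast, which had making and breaking advancing about equally. The two forming and breaking bonds have made 47% of their change in bond order on average at the transition state. The blind forecast that the transition state would be central holds: this is a central transition state.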